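Which groups sit on the reacting atoms of `S=C(NCc1cccnc1)SC/[CH:5]=[C:4](\c1c(-c2ccccc2)nn2ncccc12)[O:6][CH2:3][CH:7]=[CH2:8]>>S=C(NCc1cccnc1)SC[C@H:5]([CH2:8][CH:7]=[CH2:3])[C:4](c1c(-c2ccccc2)nn2ncccc12)=[O:6]`? C4 carries a fused bicyclic heteroaryl ring, and that ring bears a phenyl group on the atom next to its point of attachment. C5 bears a hydrogen and a methylene group, and through that methylene a sulfur-linked thiocarbonyl side chain with a pyridine ring. C3 is a methylene bound to O6, and C7 joins it to C8, the methylene end of the alkene.

The change drawn is a Claisen rearrangement of an allyl enol ether.

Which bonds have to change? As drawn, C8-C5 forms and C3-O6 breaks. C4-C5 turns into a single bond and O6-C4 turns into a double bond, which gives the ketone of the product. C7-C3 turns into a double bond and C8-C7 turns into a single bond.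

What might the ring on C4 do? The forecaster reasoned that this ring would stabilise a partly dissociated transition state and weaken the carbon-oxygen bond. It argued that conjugation with the forming carbonyl group should help as well. A twist of the ring out of plane might give back some of this gain. Overall it expected a barrier below that of the unsubstituted parent. The forecaster reasoned that the ring should also push the structure toward a more dissociative geometry. It expected C3-O6 to be stretched and the forming C8-C5 bond to stay long because C5 is substituted.

What do the two bonds look like in the calculation? The drawn molecules supply two reference lengths: a C3-O6 distance of 1.43 Å at the reactant end and a C8-C5 distance of 1.54 Å in the path's last minimum. The optimised geometry between them has lengths of 2.23 Å for C8-C5 and 1.90 Å for C3-O6 at the saddle. The guess of 2.30 Å for C8-C5 turned out 0.07 Å too long. For the breaking bond, the forecast of 2.00 Å for C3-O6 turned out 0.10 Å too long.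

How far has each bond changed there? Bond orders are Wiberg values, computed with GFN2-xTB. The two bonds that form and break carry a C8-C5 bond order of 0.34 in the transition state and a C3-O6 bond order of 0.44. Around C4, the structure shows a C4-C5 bond order of 1.40 and an O6-C4 bond order of 1.37. Around C7, it shows a C7-C3 bond order of 1.38 and a C8-C7 bond order of 1.54.

How high is the step? Gas-phase electronic energy is meant, measured from the path's first minimum, if nothing else is said. The source of both energies and geometries is OrbMol v2, which is a neural network potential. The calculation arrives at a barrier that comes to 34.1 kcal/mol. As to the height, the blind forecast of 25.0 kcal/mol for the barrier was 9.1 kcal/mol too low. The path began from a single starting conformer.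

And where does the product stand? The step closes with a reaction energy that comes to -14.9 kcal/mol from the first minimum to the last. The potential imitates ωB97M-V in def2-TZVPD. A shift fitted to DFT on similar steps lowered the energy of the saddle point by three tenths of a kcal/mol.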